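Student: How close can someone get to the transition state of this ring closure from the drawings alone, and how far off was the attempt?

Let us begin with what the forecaster could see. It had the two drawn molecules, the product, the list of bonds that change, and the name of the method. It had no energy, no distance and no orbital from any calculation. The whole reaction is `Cl[C:3]#[N+:8][N-:5]c1ccccc1.O=[N+]([O-])[CH:9]=[CH2:2]>>O=[N+]([O-])[C@@H:9]1[N:5](c2ccccc2)[N:8]=[C:3](Cl)[CH2:2]1`. To fix the names, partner A is `Cl[C:3]#[N+:8][N-:5]c1ccccc1`, which bears C3, N5 and N8, and partner B is `[CH2:2]=[CH:9][N+](=O)[O-]`, which bears C2 and C9. In partner A the chlorine sits on C3, the phenyl ring sits on N5, and N8 lies between these two atoms. In partner B the nitro group sits on C9, while C2 is the plain methylene end. In the product C3-C2 is a new bond. N5-C9 forms as well, so a five-membered ring closes.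

Now the reasoning. The forecaster pictured both new bonds being made in one kinetic step. It reasoned that partner A would give electrons and that partner B would take them. The forecaster thought that the filled orbital of partner A would weigh on C3, and that the empty orbital of partner B would weigh on C2. From that pairing it expected C3-C2 to be the tighter contact at the saddle point, and it expected N5-C9 to be the longer one. The forecaster judged the distance between the giving and the taking orbital to be small. It assumed that partner A would be a reactive and open species. It therefore expected a low barrier. The forecaster concluded that the transition state should be early, with long forming bonds and with both partners still close to their free shapes.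

Then comes the calculation, and geometry is the natural place to start. The optimised saddle point, marked by a single imaginary frequency of 117i cm-1, has a C3-C2 distance of 2.44 Å at the transition state. On this contact, the forecast of 2.15 Å for C3-C2 came out 0.29 Å too short. The other contact appears with an N5-C9 distance of 2.74 Å. The forecast of 2.55 Å for N5-C9 came out 0.19 Å too short. For scale, the finished ring has a C3-C2 distance of 1.51 Å at the product end of the path and an N5-C9 distance of 1.43 Å.

How far have the bonds come by then? A convention is needed here: the charges are IAO charges and the bond orders are of Wiberg's kind, in the IAO basis, at B3LYP-D3(BJ)/def2-SVP. By that measure C3-C2 has covered 14% of the way to its product bond order at the transition state, and N5-C9 has covered 6% of the way to its product bond order. Across the pair, on average the two forming bonds stand at 10% of their change in bond order. As for where the saddle point lies on the path, the blind forecast that the transition state would be early holds: the transition state is early.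

The orbitals and the charge flow can be looked at next. The calculation finds a gap of 3.4 eV from the HOMO of partner A to the LUMO of partner B at B3LYP-D3(BJ)/def2-SVP, and in the opposite direction a gap of 5.8 eV from the HOMO of partner B to the LUMO of partner A at B3LYP-D3(BJ)/def2-SVP. At the saddle point partner A has given up 0.11 e of charge at the transition state.

Energies come last, and they need their own convention: the level is ωB97M-V/def2-TZVP//B3LYP-D3(BJ)/def2-SVP in the gas phase and the energies are given in electronic energy, unless something else is named; a barrier is counted from the separated molecules. Bending the molecules takes 3.2 kcal/mol of electronic energy to distort partner A into its transition-state shape at B3LYP-D3(BJ)/def2-SVP in the gas phase. The second molecule needs 1.3 kcal/mol of electronic energy to distort partner B into its transition-state shape at B3LYP-D3(BJ)/def2-SVP in the gas phase. Set against these costs is an electronic interaction energy of -12.9 kcal/mol between the two distorted partners at the transition state at B3LYP-D3(BJ)/def2-SVP in the gas phase. The product side is reached with a reaction energy of -78.1 kcal/mol in electronic energy between the separate, relaxed molecules of the two sides at ωB97M-V/def2-TZVP//B3LYP-D3(BJ)/def2-SVP in the gas phase. The height of the saddle point comes out as a barrier of -3.5 kcal/mol in electronic energy above the separated molecules at ωB97M-V/def2-TZVP//B3LYP-D3(BJ)/def2-SVP in the gas phase. On that number, the blind forecast of 7.0 kcal/mol for the barrier in electronic energy above the separated molecules at ωB97M-V/def2-TZVP//B3LYP-D3(BJ)/def2-SVP in the gas phase came out 10.5 kcal/mol too high.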